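What does "the barrier" mean for the step that joins `[O:1]=[C:4]=CCl` and `C[C:3](Cl)=[C:9]=O` to `C[C@]1(Cl)C(=O)O/C1=C/Cl`?

Two bonds must form: C3-C4 joins the carbon bearing chlorine and methyl in `C[C:3](Cl)=[C:9]=O` to the carbonyl carbon of `[O:1]=[C:4]=CCl`, and C9-O1 joins the carbonyl carbon of `C[C:3](Cl)=[C:9]=O` to the carbonyl oxygen of `[O:1]=[C:4]=CCl`. No bond breaks outright. C3-C9 drops to a single bond, and C4-O1 drops to a single bond. The drawn product has a four-membered ring holding one oxygen, with a ring carbonyl group on one side and an exocyclic chloromethylidene group on another. The step drawn here, read from left to right, is a [2+2] cycloaddition of two ketenes to a 4-alkylidene beta-lactone (the diketene type).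

Three questions are open. How high is the saddle point between these structures? What happens to that figure when the kind of energy changes? What happens to it when the level of theory changes while the geometries stay?

Barriers are counted from the separated molecules; unless something else is named they are given in electronic energy, in the gas phase, at ωB97M-V/def2-TZVP//B3LYP-D3(BJ)/def2-SVP. On that footing the calculation gives a barrier in electronic energy above the separated molecules at ωB97M-V/def2-TZVP//B3LYP-D3(BJ)/def2-SVP in the gas phase that comes to 16.6 kcal/mol.

The next kind of energy adds one term. Zero-point energy is the vibrational energy that a molecule keeps even in its lowest vibrational state. With this term included, the step has a barrier in electronic energy with zero-point energy above the separated molecules at ωB97M-V/def2-TZVP//B3LYP-D3(BJ)/def2-SVP in the gas phase that comes to 17.4 kcal/mol. On the geometry's own level, going from electronic energy to electronic energy with zero-point energy at B3LYP-D3(BJ)/def2-SVP in the gas phase moves the barrier, counted from the separated molecules, by 0.8 kcal/mol, which counts as about the same.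

Enthalpy comes next, and here the step has a barrier in enthalpy above the separated molecules at ωB97M-V/def2-TZVP//B3LYP-D3(BJ)/def2-SVP in the gas phase that comes to 16.8 kcal/mol. Going from electronic energy to enthalpy at B3LYP-D3(BJ)/def2-SVP in the gas phase moves the barrier, counted from the separated molecules, by 0.2 kcal/mol, which counts as about the same.

Free energy is the following kind, first in the harmonic treatment, which yields a barrier in free energy (harmonic, 1 atm) above the separated molecules at ωB97M-V/def2-TZVP//B3LYP-D3(BJ)/def2-SVP in the gas phase that comes to 30.1 kcal/mol. Going from electronic energy to free energy (harmonic, 1 atm) at B3LYP-D3(BJ)/def2-SVP in the gas phase raises the barrier, counted from the separated molecules, by 13.5 kcal/mol.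

The low modes can be handled differently. Treated after Grimme, they give a barrier in free energy (low modes after Grimme, 1 atm) above the separated molecules at ωB97M-V/def2-TZVP//B3LYP-D3(BJ)/def2-SVP in the gas phase that comes to 30.7 kcal/mol. Going from electronic energy to free energy (low modes after Grimme, 1 atm) at B3LYP-D3(BJ)/def2-SVP in the gas phase raises the barrier, counted from the separated molecules, by 14.1 kcal/mol.

The standard state is the last choice among the kinds of energy, and it applies to both treatments. For the harmonic one, the step has a barrier in free energy (harmonic, 1 M) above the separated molecules at ωB97M-V/def2-TZVP//B3LYP-D3(BJ)/def2-SVP in the gas phase that comes to 28.2 kcal/mol. Going from electronic energy to free energy (harmonic, 1 M) at B3LYP-D3(BJ)/def2-SVP in the gas phase raises the barrier, counted from the separated molecules, by 11.6 kcal/mol. For the treatment after Grimme, the step has a barrier in free energy (low modes after Grimme, 1 M) above the separated molecules at ωB97M-V/def2-TZVP//B3LYP-D3(BJ)/def2-SVP in the gas phase that comes to 28.8 kcal/mol. Going from electronic energy to free energy (low modes after Grimme, 1 M) at B3LYP-D3(BJ)/def2-SVP in the gas phase raises the barrier, counted from the separated molecules, by 12.2 kcal/mol.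

The level of theory remains, and the structures stay as they are. Keeping the structures of the saddle point and of the minima on both sides as B3LYP-D3(BJ)/def2-SVP gave them, the barrier in electronic energy above the separated molecules in the gas phase is 13.9 kcal/mol at B3LYP-D3(BJ)/def2-SVP, 13.8 kcal/mol at B3LYP-D3(BJ)/6-31G(d), 16.2 kcal/mol at M06-2X/6-311+G(d,p), 14.2 kcal/mol at PBE0-D3(BJ)/def2-TZVP and 16.6 kcal/mol at ωB97M-V/def2-TZVP. Each of these can be set against the level of the geometries. Going from B3LYP-D3(BJ)/def2-SVP to B3LYP-D3(BJ)/6-31G(d)//B3LYP-D3(BJ)/def2-SVP, in electronic energy in the gas phase, moves the barrier, counted from the separated molecules, by 0.0 kcal/mol, which counts as about the same. Going from B3LYP-D3(BJ)/def2-SVP to PBE0-D3(BJ)/def2-TZVP//B3LYP-D3(BJ)/def2-SVP, in electronic energy in the gas phase, moves the barrier, counted from the separated molecules, by 0.3 kcal/mol, which counts as about the same. Going from B3LYP-D3(BJ)/def2-SVP to M06-2X/6-311+G(d,p)//B3LYP-D3(BJ)/def2-SVP, in electronic energy in the gas phase, raises the barrier, counted from the separated molecules, by 2.3 kcal/mol.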